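Start from the structures as drawn. The reactant `C/[C:3](=[N:6]\[OH:5])[C@H]1CO1` has a carbon-nitrogen double bond between C3 and N6. C3 bears a methyl group and a three-membered epoxide ring. N6 bears the oxygen O5, and O5 bears the hydrogen H5. In the product `C[C+:3]([NH:6][O-:5])[C@H]1CO1` the same hydrogen sits on N6, O5 is drawn with a negative charge and C3 with a positive one.

Which bonds have to change? O5-H5 breaks and N6-H5 forms. O5 and N6 are bonded to each other, so H5 moves between two neighbouring atoms. The whole change, with labels, is `C/[C:3]([C@H]1CO1)=[N:6]\[OH:5]>>C[C+:3]([C@H]1CO1)[NH:6][O-:5]`.

What would one expect from this alone? The forecaster reasoned that H5, O5 and N6 must make up a triangle on the way across. It thought that both partial bonds to H5 would be bent away from the lone pairs of O5 and N6. The forecaster argued that no further atom or group of the molecule could bridge the gap, so the barrier should be very costly. It reasoned that the methyl group and the epoxide would do little for the positive charge growing on C3, so that the product should lie above the reactant. From that the forecaster inferred that the transition state should come late. On the sequence it thought that the two changes would run almost side by side, with the breaking of O5-H5 expected to come slightly before the making of N6-H5. The forecaster pictured a single saddle, and it expected no intermediate on the way.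

Two conventions are needed for the walk along the path. For the energies, what follows is electronic energy at B3LYP-D3(BJ)/def2-SVP in the gas phase wherever nothing else is named, with each barrier counted from the minimum at the reactant end of the path. For the bonds, by bond order is meant the Wiberg bond order in the IAO basis.

Where does H5 stand on the reactant side of the path? The thing to look at is its distance to each of its two partners: 26% into the stretch of the path in which the bonds change, the electronic energy at B3LYP-D3(BJ)/def2-SVP in the gas phase stands at 29.9 kcal/mol above the minimum at the reactant end of the path; N6-H5 is 1.38 Å long (bond order 0.13), O5-H5 is 1.02 Å long (0.70).

Where is the top? In the calculation the transition state lies at 72% of the stretch of the path in which the bonds change. On its position: the blind forecast that the transition state would be late holds: judged by how far the bond changes have come, the transition state is late.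

How high is the top? The path's own answer is a 54.4 kcal/mol barrier in electronic energy above the minimum at the reactant end of the path at B3LYP-D3(BJ)/def2-SVP in the gas phase. A single-point energy on the same geometries gives a 56.6 kcal/mol barrier in electronic energy above the minimum at the reactant end of the path at ωB97M-V/def2-TZVP//B3LYP-D3(BJ)/def2-SVP in the gas phase. Set against the height of the path, the blind forecast of 52.0 kcal/mol for the barrier in electronic energy above the minimum at the reactant end of the path at B3LYP-D3(BJ)/def2-SVP in the gas phase was 2.4 kcal/mol too low.

What does the product side look like? Look again at the two distances from H5, now beyond the top: 89% into the stretch of the path in which the bonds change, the electronic energy at B3LYP-D3(BJ)/def2-SVP in the gas phase stands at 50.8 kcal/mol above the minimum at the reactant end of the path; N6-H5 is 1.07 Å long (bond order 0.70), O5-H5 is 1.40 Å long (0.13).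

Does anything interrupt the path between its two ends? The blind forecast that the path would run in one stage holds: the path runs in one stage.

Which of the two bonds to H5 changes ahead of the other? The computed midpoints are these: O5-H5 reaches half of its change at 55% of the stretch of the path in which the bonds change, and N6-H5 reaches half of its change at 61% of that stretch. As for the sequence, the blind forecast that O5-H5 would change before N6-H5 along the path has the numbers leaning in its favour: they put O5-H5 ahead, though not by enough on every measure for a firm call.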